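As drawn in `O=[c:8]1[o:5][n:2][c:9](-[c:6]2cccc(Cl)c2)[o:7]1>>O=[C:8]=[O:5].Clc1ccc[c:6]([N:2]=[C:9]=[O:7])c1`, a chlorophenyl group sits on C9 through its ring carbon C6, and a carbonyl oxygen outside the ring sits on C8. As drawn, from left to right, this step is a loss of carbon dioxide from a dioxazolone to an isocyanate (the Lossen type). The ring of the dioxazolone `O=[c:8]1[o:5][n:2][c:9](-[c:6]2cccc(Cl)c2)[o:7]1` has five members: two carbons, two oxygens and one nitrogen. The ring atoms run C8, O5, N2, C9, O7, and O7 is bonded back to C8. C8 bears three oxygens: O5, O7 and the carbonyl oxygen. N2 has O5 and C9 as its two neighbours, and neither N2 nor C9 bears a hydrogen. The two ring neighbours of C6 each bear a hydrogen, and the chlorine stands meta to C6. The product side has two separate molecules. One is carbon dioxide `O=[C:8]=[O:5]`, built from C8, O5 and the carbonyl oxygen. The other is the aryl isocyanate `[O:7]=[C:9]=[N:2][c:6]1cccc(Cl)c1`, in which the chlorophenyl ring is bonded through C6 to N2, and N2, C9 and O7 make up the isocyanate chain. One bond is new, C6-N2: C6 passes from C9 to N2. Three bonds are gone: C6-C9, N2-O5 and C8-O7. C9-O7 rises to a double bond in the isocyanate, and O5-C8 rises to a double bond in carbon dioxide. By reaction energy is meant the difference between the separate, relaxed molecules of the two sides; the geometries come from B3LYP-D3(BJ)/def2-SVP and stay the same at both levels; the comparison is of electronic energies in the gas phase. From B3LYP/def2-SVP to B3LYP-D3(BJ)/def2-SVP this step's reaction energy goes from -45.1 kcal/mol to -41.6 kcal/mol, a shift of +3.5 kcal/mol. Within the class, over 256 counted steps, the shift has a median of +3.5 kcal/mol, eight of ten from +3.2 kcal/mol to +4.2 kcal/mol; this step is among those counted and lies inside that span. Given a further step of the class, the reaction energy at B3LYP-D3(BJ)/def2-SVP is estimated as the one at B3LYP/def2-SVP plus 3.5 kcal/mol, allowing 0.7 kcal/mol (how far the span above reaches from its median); the margin is on the shift between the two levels alone, not on how accurate either level is. Worked on this step, -45.1 kcal/mol plus 3.5 kcal/mol makes -41.6 kcal/mol: the value at B3LYP-D3(BJ)/def2-SVP, to the tenth.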